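`COC(=O)C[n:8]1[n:9][n:2][c:1](C(F)(F)F)[n:5]1>>COC(=O)C[N-:8][N+:5]#[C:1]C(F)(F)F.[N:9]#[N:2]`

`N#Cc1ccc(-[n:8]2[n:9][n:2][c:1](C(F)(F)F)[n:5]2)cc1>>N#Cc1ccc([N-:8][N+:5]#[C:1]C(F)(F)F)cc1.[N:9]#[N:2]`

The two reactions drawn here belong to one class: read from left to right, each is a loss of dinitrogen from a 2-substituted tetrazole to a nitrile imine.

The single change between the two structures is the group on N8. In the (methoxycarbonyl)methyl member N8 carries a methylene carbon that bears the ester group; in the 4-cyanophenyl member N8 carries a benzene ring directly, with the cyano group on the ring carbon opposite N8. Each reactant contains a five-membered ring of four nitrogen atoms and one carbon atom, running N8, N9, N2, C1, N5 and back to N8. C1 carries a trifluoromethyl group in both members. In both reactions two ring bonds break, C1-N2 and N8-N9. The changed group therefore stands directly on a reacting atom, N8, which loses its bond to N9. The pair N9 and N2 leaves the ring as dinitrogen, drawn with a triple bond between these two atoms. The remaining atoms form an open chain in which C1 is joined to N5 by a triple bond and N5 is joined to N8. In this nitrile imine, N5 has a formal positive charge and N8 a formal negative charge. The trifluoromethyl group remains on C1, and the group that differs between the members remains on N8.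

The energies in both media rest on the geometries optimised in the gas phase; either member's barrier starts from the reactant at its lowest located minimum; which barrier is the lower is said only for gaps over 1.0 kcal/mol; all barriers here are electronic energies from one level, B3LYP-D3(BJ)/def2-SVP. For the (methoxycarbonyl)methyl member the barrier in the gas phase is 43.2 kcal/mol, for the 4-cyanophenyl member it is 38.4 kcal/mol; between the two lies a gap of 4.8 kcal/mol, the 4-cyanophenyl member being the lower. The (methoxycarbonyl)methyl member's barrier stands at 46.8 kcal/mol and the 4-cyanophenyl member's at 40.7 kcal/mol in a conductor-like polarizable continuum model of acetonitrile; between the two lies a gap of 6.1 kcal/mol, the 4-cyanophenyl member being the lower. The barriers move by +3.6 kcal/mol for the (methoxycarbonyl)methyl member and by +2.3 kcal/mol for the 4-cyanophenyl member between the gas phase and the conductor-like model of acetonitrile; with its sign, as the 4-cyanophenyl member's barrier less the (methoxycarbonyl)methyl member's, the gap reads -4.8 kcal/mol and then -6.1 kcal/mol: a move of 1.3 kcal/mol. Among 46 counted pairs that 46 reactions of the class form, 3.0 kcal/mol is the median size of a barrier's move and 0.4 kcal/mol that of a gap's; eight of ten gaps move by 1.3 kcal/mol or less; among the 30 pairs with a called gap in the gas phase the order is the same in the conductor-like model of acetonitrile for 24, the other way round for none and too close to call for 6; this pair is one of those counted. With a further pair of the class in view, the gap in the gas phase carries over to the conductor-like model of acetonitrile as it is, within 1.3 kcal/mol in eight cases of ten; a single barrier is another matter: its median move, 3.0 kcal/mol, is at least twice the gap's, 0.4 kcal/mol; these numbers leave aside how near the continuum model comes to the truth. Worked on this pair: a move of 1.3 kcal/mol, within the allowance of 1.3 kcal/mol; the pair's order holds: the 4-cyanophenyl member has the lower barrier in the gas phase and in the conductor-like model of acetonitrile.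

How often such an estimate holds was counted on some computed cases of the class; for further cases it may hold less often.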